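What do the drawings settle before any energy is asked for? The 3-chlorophenyl member starts from `[SiH3:2][C@@H:7]1[CH:5]=[CH:8][CH:3]=[C:1]1c1cccc(Cl)c1`, the methoxy member from `CO[C:1]1=[CH:3][CH:8]=[CH:5][C@@H:7]1[SiH3:2]`. Each is a five-membered carbon ring with a silyl group on its one saturated carbon, C7, and the varied group on the neighbouring ring carbon, C1. With labels, the step of the 3-chlorophenyl member is `Clc1cccc([C:1]2=[CH:3][CH:8]=[CH:5][C@H:7]2[SiH3:2])c1>>Clc1cccc([C@@:1]2([SiH3:2])[CH:7]=[CH:5][CH:8]=[CH:3]2)c1`, and the methoxy member carries the same labels. In both, Si2-C1 forms and Si2-C7 breaks. C7-C5 and C3-C8 rise to double bonds, while C1-C3 and C8-C5 drop to single bonds. The varied group therefore sits directly on an atom that gains a bond: C1 ends saturated and bears both the silyl group and the varied group.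

What could one expect from that alone? The forecaster pictured the silicon bridging C1 and C7 over a ring fragment with partial negative charge. It reasoned that the methoxy group would lower the reactant energy through conjugation with the diene. It thought that the same lone pair would push density into that charged fragment, and that the group would be pulled out of conjugation as C1 pyramidalised. The forecaster expected the 3-chlorophenyl ring to delocalise negative charge at C1, with the meta chlorine making it a slightly better acceptor. This member should also give up less stabilisation from its reactant. The forecaster expected the 3-chlorophenyl member to have the lower barrier, and it guessed a definite size for the gap.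

Now the barriers. Unless something else is named, an energy here is an electronic energy at ωB97M-V/def2-TZVP on geometries from B3LYP-D3(BJ)/def2-SVP in the gas phase, and a barrier is counted from the reactant at its lowest located minimum. The blind forecast that the 3-chlorophenyl member would have the lower barrier holds: the barrier in electronic energy above the reactant at its lowest located minimum at ωB97M-V/def2-TZVP//B3LYP-D3(BJ)/def2-SVP in the gas phase for the 3-chlorophenyl member, 14.6 kcal/mol, is lower than that for the methoxy member, 19.3 kcal/mol. As to the size of the gap, the blind forecast of 3.0 kcal/mol for the gap by which the 3-chlorophenyl member would lie below the other, both barriers taken in electronic energy above the reactant at its lowest located minimum at ωB97M-V/def2-TZVP//B3LYP-D3(BJ)/def2-SVP in the gas phase, came out 1.7 kcal/mol too small, which counts as a hit. And the plain difference between the two members? The barrier in electronic energy above the reactant at its lowest located minimum at ωB97M-V/def2-TZVP//B3LYP-D3(BJ)/def2-SVP in the gas phase of the 3-chlorophenyl member lies 4.7 kcal/mol below that of the methoxy member.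

A gap in energy leaves open what the two saddle points look like. The change was made on C1, the atom that takes up the silicon. The bonds to ask about are Si2-C1 and Si2-C7. How far have they come at the transition state? By bond order is meant the Wiberg bond order in the IAO basis, by charge the IAO charge, at B3LYP-D3(BJ)/def2-SVP. For this pair of bonds, the mean share of their change in bond order that the two forming and breaking bonds have made at the transition state of the 3-chlorophenyl member, 53%, is smaller than that at the transition state of the methoxy member, 60%. Where does that leave each saddle point along the path? The transition state of the 3-chlorophenyl member is central, and the transition state of the methoxy member is late.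

Does C1 itself differ, the atom that carries the group? The charge on C1 at the transition state of the methoxy member, 0.09 e, is more positive than that at the transition state of the 3-chlorophenyl member, -0.10 e. And the silicon, the carbon it leaves, and the evenness of the two bond changes? The two members are about the same in the charge on Si2, the charge on C7 and the synchronicity, all at the transition state.

Where does each step end? The reaction energy in electronic energy between the separate, relaxed molecules of the two sides at ωB97M-V/def2-TZVP//B3LYP-D3(BJ)/def2-SVP in the gas phase for the methoxy member, 14.1 kcal/mol, is higher than that for the 3-chlorophenyl member, 5.4 kcal/mol. And the barriers at the level of the geometry optimisation? The barrier in electronic energy above the reactant at its lowest located minimum at B3LYP-D3(BJ)/def2-SVP in the gas phase for the methoxy member, 20.9 kcal/mol, is higher than that for the 3-chlorophenyl member, 17.2 kcal/mol.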